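On seeing `[c:8]1([n:7][n:6][c:10]([n:5][n:9]1)-c1ccc(cc1)C(=O)Nc1c2c(cn(Cc3ccc(cc3)C)c2ncn1)/C(=N/[H])S)C.[CH2:1]=[CH:4]OC>>c1(ccc(cc1)C(Nc1c2c(/C(S)=N/[H])cn(c2ncn1)Cc1ccc(C)cc1)=O)[C@@:10]12[N:6]=[N:7][C@:8]([N:9]=[N:5]2)([C@@H:4](OC)[CH2:1]1)C`, the forecaster thought of a polar match between an electron-poor tetrazine ring and an electron-rich enol ether. In kind, the step is a cycloaddition of an alkene to a tetrazine, as far as the bicycle that still holds nitrogen. The forecaster was shown the drawings, the changing bonds, the method and what was asked, and no number.

As drawn, the six-membered ring of the substrate runs through C10, N6, N7, C8, N9 and N5. An aryl ring stands on C10 and a methyl group on C8, and in the methyl vinyl ether the methoxy group stands on C4. The forecaster reasoned that the methoxy group pushed electron density onto the methylene end C1. That end should attack C10, which the forecaster judged the more electrophilic ring carbon because it carried the amide-bearing aryl group. C8 was thought to be less electrophilic since it bore a donating methyl group. The forecaster pictured partial positive character on C4, stabilised by the oxygen. It mistakenly expected C4 to face the more hindered ring carbon as well, though C8 bears only a methyl group and C10 the larger aryl group. C10-C1 should therefore be the shorter of the two new contacts at the saddle point, and the forecaster expected C8-C4 to be the longer one. For the barrier, the forecaster weighed the cost of pyramidalising two ring carbons against the polar match. It judged the enol ether only a moderately reactive partner. The methyl and aryl groups were thought to do little to activate the ring.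

In the product, C10 is bonded to C1 and C8 to C4, C1-C4 has dropped to a single bond, and N6-N7 and N9-N5 are drawn as double bonds. Both geometries and energies were computed with OrbMol v2, a neural network potential. The potential was built to copy ωB97M-V/def2-TZVPD. A small network taught on related steps at the potential's target DFT level corrected geometries and energies alike. Throughout, gas-phase electronic energy is meant, measured from the complex of both partners. For the two sides of the step, the calculation reports an energy change of -9.8 kcal/mol between the minima at either end. The climb itself comes out as a 22.9 kcal/mol barrier. The blind guess of 16.0 kcal/mol for the barrier came out 6.9 kcal/mol too low. A single conformer and arrangement of the partners was followed, and a lower one is not ruled out.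

Now the bonds. GFN2-xTB supplied the Wiberg bond orders and the charges. The two new carbon-carbon contacts show a C10-C1 bond order of 0.40 at the saddle and a C8-C4 bond order of 0.27. The alkene link carries a C1-C4 bond order of 1.43. Around C10 the ring bonds carry a C10-N6 bond order of 1.19 and a C10-N5 bond order of 1.17. Around C8 stand an N7-C8 bond order of 1.24 and a C8-N9 bond order of 1.24. The two nitrogen-nitrogen links carry an N6-N7 bond order of 1.54 and an N9-N5 bond order of 1.56.

Lengths remain. The new bonds of the product show a C10-C1 distance of 1.55 Å at the product end of the path and C8-C4 measuring 1.56 Å at the path's product end. Set beside these, the calculation finds C10-C1 measuring 2.01 Å in the transition state. The guess of 2.05 Å for C10-C1 ended up 0.04 Å too long. For the bond at C8, the optimised structure has C8-C4 at 2.18 Å at the saddle. The guess of 2.48 Å for C8-C4 lay 0.30 Å too long.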